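One bond is made and one is broken in the step `C/[CH:6]=[C:3](/O)[C:8](=[O:7])[N:1](C)N>>C[C@@H:6]([C:3](O)=[C:8]=[O:7])[N:1](C)N`: N1-C6 forms, and N1-C8 breaks. The steps of one class all share one pattern of changing bonds between the same elements; in this step a carbon-nitrogen bond forms, a carbon-nitrogen bond breaks, a carbon-carbon single bond becomes a double bond and a carbon-carbon double bond becomes a single bond; the members are steps that start from one molecule, taken from two public data sets and computed anew. In the steps of one class the same bonds change and the same ones share an atom; the members have at most 9 non-hydrogen atoms. The reactant is an open-chain hydrazide with an enol attached to its carbonyl carbon. C8 is that carbonyl carbon, with O7 as its oxygen, and it is bonded to C3 and to N1. C3 bears a hydroxyl group and is joined by a double bond to C6, which bears a methyl group and one hydrogen. N1 bears a methyl group and an amino group, and these two groups stay on it throughout the step. The step transfers this substituted nitrogen from the carbonyl carbon to the methyl-bearing end of the carbon-carbon double bond. C3-C6 drops to a single bond, and C8-C3 rises to a double bond. At the saddle point N1, C8, C3 and C6 form a ring of four atoms, and O7 lies outside it. The product is a hydroxyketene: C8 now has two neighbours, C3 and O7, each joined to it by a double bond, and C6, a stereocentre as drawn, bears the new bond to N1. The two barriers told here count from the minimum at the reactant end of the path; in this class one molecule passes through the saddle point; all at B3LYP-D3(BJ)/def2-SVP in the gas phase, the geometries and harmonic frequencies too. Vibrations keep half a quantum each even at absolute zero: the zero-point energy; its change on the way to the saddle point goes into the barrier. A correction of -2.1 kcal/mol leads from this step's barrier of 65.5 kcal/mol in electronic energy to 63.4 kcal/mol with zero-point energy. Four in five of 165 counted steps of the class show a correction from -2.9 kcal/mol to -1.1 kcal/mol, median -1.8 kcal/mol; this step's correction lies inside that range. On a further step of the class take 1.8 kcal/mol off the electronic barrier and keep a margin of 1.1 kcal/mol: that held in at least four of five counted steps. What the median correction gives here, 63.7 kcal/mol, misses the computed 63.4 kcal/mol by 0.3 kcal/mol: inside the margin.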